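Let us start with what sits on the reacting atoms. On the left of the board we draw `Fc1cc(F)cc([CH2:4][OH:1])c1`. Here C4 carries the ring with its two fluorine atoms, then O1 and two hydrogens, one of which we label H4, and O1 carries H1. Beside it we draw `C[C:7](C(F)(F)F)=[O:2]`, where C7 carries a methyl group and a trifluoromethyl group and is double-bonded to O2. The whole change as drawn is `Fc1cc(F)cc([CH2:4][OH:1])c1.C[C:7](C(F)(F)F)=[O:2]>>Fc1cc(F)cc([CH:4]=[O:1])c1.C[C@@H:7](C(F)(F)F)[OH:2]`. The step drawn here, read from left to right, is an uncatalysed transfer of two hydrogens from an alcohol to a carbonyl group.

We do the bookkeeping from the two sides of the arrow. H4 leaves C4 for C7, and H1 leaves O1 for O2. So H4-C7 and H1-O2 are new bonds, while H4-C4 and O1-H1 break. C4-O1 rises to a double bond and C7-O2 drops to a single bond. The ring stays on C4 on both sides of the arrow, and the methyl and trifluoromethyl groups stay on C7. On the right, C4 keeps one hydrogen, C7 now holds the former H4, and O2 now holds the former H1.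

We fix our terms now. The level is B3LYP-D3(BJ)/def2-SVP in the gas phase and the energies are given in electronic energy, unless something else is named; a barrier is counted from the complex of the two partners. Bond orders are Wiberg bond orders in the IAO basis and charges are IAO charges.

We watch H4 between C4 and C7, and H1 between O1 and O2: at 1% of the stretch of the path in which the bonds change the electronic energy at B3LYP-D3(BJ)/def2-SVP in the gas phase is 10.7 kcal/mol above the complex of the two partners, with H4-C7 at 1.97 Å (bond order 0.04), H1-O2 at 1.69 Å (0.09), H4-C4 at 1.11 Å (0.88), O1-H1 at 0.97 Å (0.78).

How high is the climb to the saddle point? We find a barrier in electronic energy above the complex of the two partners at B3LYP-D3(BJ)/def2-SVP in the gas phase that comes to 26.6 kcal/mol. Right beside it stands a barrier in electronic energy above the complex of the two partners at ωB97M-V/def2-TZVP//B3LYP-D3(BJ)/def2-SVP in the gas phase that comes to 33.2 kcal/mol.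

Where does the transition state lie? The transition state comes at 55% of the stretch of the path in which the bonds change, and judged by how far the bond changes have come, the transition state is central.

Do H4-C4 and O1-H1 change together or one after the other? Along the path H4-C4 and O1-H1 change together. Along the path the bonds change in one stage.

Now each hydrogen in turn. On H4, how do H4-C4 and H4-C7 stand against each other at the transition state? H4-C4 and H4-C7 are about equally far along at the transition state. And on H1, how do O1-H1 and H1-O2 stand against each other? H1-O2 and O1-H1 are about equally far along at the transition state.

We go back to the same four bonds at the saddle point: at 55% of the stretch of the path in which the bonds change the electronic energy at B3LYP-D3(BJ)/def2-SVP in the gas phase is 26.6 kcal/mol above the complex of the two partners, with H4-C7 at 1.34 Å (bond order 0.45), H1-O2 at 1.26 Å (0.37), H4-C4 at 1.36 Å (0.45), O1-H1 at 1.13 Å (0.50).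

Still, at 55% of that stretch the path is not yet at its end: the energy there lies 36.5 kcal/mol above the minimum at the product end of the path. The calculation gives a -9.9 kcal/mol reaction energy in electronic energy between the minima at the two ends of the path at B3LYP-D3(BJ)/def2-SVP in the gas phase.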